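One bond to make and one to break, both at silicon: in `C/[CH:3]=[CH:7]/[CH2:8][SiH2:4]c1ccc(C(F)(F)F)cc1>>C[C@H:3]([CH:7]=[CH2:8])[SiH2:4]c1ccc(C(F)(F)F)cc1`, Si4-C3 forms and Si4-C8 breaks. The drawing shows one molecule going to one isomer, with no partner or reagent. The starting material is an open-chain silane. Its carbon chain runs from a methyl group through C3 and C7 to C8, and C3 and C7 are joined by a double bond drawn trans. C3 carries the methyl group and one hydrogen, C7 carries one hydrogen, and C8 is a methylene carbon that links the chain to silicon. Si4 holds two hydrogens and a benzene ring, and that ring has a trifluoromethyl group para to silicon. The double bond has to shift along the chain: C7-C3 drops to a single bond and C8-C7 rises to a double bond. In the product, C3 bears silicon, the methyl group, one hydrogen and C7, which makes it a stereocentre, drawn as one enantiomer. C7 and C8 now form a terminal vinyl group.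

A card (the numbers of one class's reactions, counted together) of this reaction's class rests on 33 reactions that we have computed ourselves; each is, as drawn, a 1,3-silyl shift of an allylsilane; all of them start from an (E)- or (Z)-3-substituted allylsilane with three hydrogens on silicon, an (E)-3-substituted allyldimethylsilane, or an (E)-crotylsilane with two hydrogens and an aryl or tert-butyl group on silicon. The setting: electronic energy, ωB97M-V/def2-TZVP//B3LYP-D3(BJ)/def2-SVP, the gas phase; a barrier is measured from the minimum at the reactant end of the path. The card's barriers: median 47.1 kcal/mol; eight in ten from 45.4 kcal/mol to 49.9 kcal/mol. Tried on its own members, each left out in turn, the median of the others misses the calculated barrier by 1.8 kcal/mol on the mean; 76% of these estimates lie within two kcal/mol. Made without this reaction, the estimate is 47.2 kcal/mol. This reaction's calculated barrier is 45.6 kcal/mol. The range of eight in ten of the card's barriers has this one inside it. The estimate is 1.6 kcal/mol too high; this miss is about as large as the card's mean error, 1.8 kcal/mol. At the saddle point, the card has Si4-C3 between 2.29 Å and 2.40 Å in eight of ten reactions and estimates 2.36 Å; calculated: 2.29 Å; the card has Si4-C8 between 2.33 Å and 2.49 Å in eight of ten reactions and estimates 2.39 Å; calculated: 2.33 Å.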